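How far does the barrier of this ring closure differ between two kinds of calculation, and what does that say for a next step of its class? In `C/[C:6]([CH:9]=[O:4])=[C:3](/C)N>>C[C:6]1=[CH:9][O:4][C:3]1(C)N`, C3 carries a methyl group and an amino group, C6 carries a methyl group, and C9, the aldehyde carbon bonded to C6, carries one hydrogen and the oxygen O4. In this step, as in every member of its class, a carbon-oxygen bond forms, a carbon-carbon single bond becomes a double bond, a carbon-carbon double bond becomes a single bond and a carbon-oxygen double bond becomes a single bond; the members are steps that start from one molecule, all from a public data set and recomputed here. For the class it counts which bonds change and which of them share an atom, nothing else in the molecule; no member has more than 9 non-hydrogen atoms. The reactant is an open-chain aldehyde, one molecule with a carbon-carbon double bond between C3 and C6 and a carbon-oxygen double bond between C9 and O4. The new bond C3-O4 forms between the aldehyde oxygen and the carbon that bears the amino group. C3-C6 drops to a single bond, C6-C9 rises to a double bond, and C9-O4 drops to a single bond. At the saddle point the reacting atoms C3, O4, C9 and C6 form a ring of four atoms. The product is a ring of four atoms, three carbons and one oxygen. In it, C3 bears O4 beside its methyl and amino groups, O4 is bonded to two carbons, and C6 and C9 are the ends of the ring's double bond. Barriers from the minimum at the reactant end of the path, in electronic energy, in the gas phase, on geometries optimised at B3LYP-D3(BJ)/def2-SVP. At M06-2X/def2-TZVP this step's barrier is 37.9 kcal/mol, at ωB97M-V/def2-TZVP 35.2 kcal/mol: a move by -2.7 kcal/mol. Over 123 steps of the class, computed alike, that change has a median of -2.5 kcal/mol; its middle eight tenths run from -3.0 kcal/mol to -2.0 kcal/mol: this step lies inside that span. For a next step of this class computed alike, add the class's median to its barrier at M06-2X/def2-TZVP and allow 0.5 kcal/mol either way for the barrier at ωB97M-V/def2-TZVP: the sum lay that near in eight of ten or more of the steps counted. Left as it stands, this step's 37.9 kcal/mol at M06-2X/def2-TZVP lies 2.7 kcal/mol from its barrier at ωB97M-V/def2-TZVP; once the median is added the distance is 0.2 kcal/mol (the sum: 35.4 kcal/mol): within the allowance. This step belongs to the 123 steps counted.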